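The structure is `CCS(=O)(=O)CC[C@]12CC[C@](c3n[n:8][c:5](-[c:1]4[c:4]([CH3:9])ccc[cH:7]4)[n:6]3[CH3:3])(CC1)CC2`. Read from the left end, an ethyl group sits on a sulfonyl sulfur, and a two-carbon chain leads from that sulfur to a bridgehead carbon of a saturated cage. The cage consists of three two-carbon bridges spanning two bridgehead carbons, with one substituent on each bridgehead. The far bridgehead carries an aromatic five-membered ring with three nitrogen atoms, two of which, N6 and N8, are bonded to C5. C5 is bonded in turn to C1 of a benzene ring, in which C4 and C7 are the neighbours of C1. This single link between the two rings is the moving part. The origin of both geometries and energies is OrbMol v2, a neural network potential. Around C1-C5, N6 bears a methyl group, N8 is bare, C4 bears a methyl group and C7 bears a hydrogen. Three named hydrogens serve as markers: H7, H3 and H9, one on each flanking substituent. No bond forms or breaks: this is the passage of two joined aromatic rings through a common plane.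

The drawing leaves several matters open. How far do the rings turn away from a common plane in the resting forms? Which flanking atoms meet during the passage, and how near do they come? What does the passage cost, and do the two end forms differ in energy?

The shape is followed first, at the three points of the path. The twist about C1-C5 is about 55° in the form it leaves, 0° at the saddle and about 55° in the form it reaches. At the saddle point C4 faces N8 and C7 faces N6. The torsion angle C4-C1-C5-N6 measures 180° at the saddle. Where C4 passes N8, the nearest approach is H9···N8 at 2.49 Å. Where C7 passes N6, H7···H3 closes to 2.02 Å at the saddle point. The link itself and the angle beside it complete the geometry. C1-C5 is 1.48 Å at all three points. The angle C1-C5-N8 is 126° in the form it leaves, 123° at the saddle point and 126° in the form it reaches. The potential approximates ωB97M-V/def2-TZVPD.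

The energies follow along the same path. The scale is gas-phase electronic energy, from the first minimum. The path from the first form to the last crosses a saddle point 6.5 kcal/mol above the start. The path was traced from one initial conformer. Beyond the saddle, the benzene ring settles into the second resting form. End minus start is 0.3 kcal/mol, too little to call one the lower. The passage with C4 facing N6 was not computed.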